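The step to be judged is `O=[S@@:5]1[CH2:9][CH:1]=[CH:6][C@H:2](c2ccoc2)[O:7]1>>O=[S:5]=[O:7].c1cc(/[CH:2]=[CH:6]\[CH:1]=[CH2:9])co1`. The forecaster thought of the carbon-sulfur bond as the longer and weaker of the two bonds to be cleaved. As drawn, from left to right, this step is a retro-hetero-Diels-Alder loss of sulfur dioxide from a sultine to a diene.

What can be read off the drawing alone? The ring has six members: S5, C9, C1, C6, C2 and O7. S5 carries a second oxygen outside the ring, C1 and C6 share the ring's double bond, and C2 bears the furyl group. C9-S5 and C2-O7 break. C9-C1 and C6-C2 each rise to a double bond, and C1-C6 drops to a single bond. O7-S5 rises to a double bond, and sulfur dioxide leaves the diene behind.

What might be inferred from that much? The forecaster reasoned that sulfur could readily accept a second double bond. C9-S5 should therefore stretch further than C2-O7 at the transition state. The furyl group on C2 should spread partial positive charge or radical character as the carbon-oxygen bond loosens, and it should extend the conjugation of the emerging diene. The forecaster concluded that this would lower the barrier. It argued that forming sulfur dioxide and a conjugated diene would pull the transition state toward the middle of the path. From this the forecaster inferred a value for the barrier, a distance for each breaking bond and a central transition state.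

Each of these claims needs its own test, and the test needs a saddle point to begin with. Is there one on the way from the ring to the fragments? The optimised transition state has a single imaginary frequency of 372i cm-1, and the path runs in one stage.

How far apart, then, are the atoms of the carbon-sulfur bond? The calculation has C9-S5 measuring 1.88 Å at the reactant end of the path, then C9-S5 measuring 2.24 Å at the transition state. The forecast of 2.50 Å for C9-S5 is 0.26 Å longer than the calculated value.

The same question goes to the carbon-oxygen bond. The optimised geometries show C2-O7 measuring 1.44 Å at the reactant end of the path, then C2-O7 measuring 1.99 Å at the transition state. The forecast of 2.10 Å for C2-O7 is 0.11 Å longer than the calculated value and counts as a hit. The guess that C9-S5 would stretch further than C2-O7 does not hold: C9-S5 is still the longer bond, but C2-O7 has lengthened more.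

A distance by itself cannot say how much bonding remains, so a second measure is needed. Charges are IAO charges and bond orders are Wiberg bond orders in the IAO basis, at B3LYP-D3(BJ)/def2-SVP. What remains in the two bonds that break? Here C9-S5 with a bond order of 0.46 at the transition state stands beside C2-O7 with a bond order of 0.38. Along the carbon chain stand C9-C1 with a bond order of 1.35, C6-C2 with a bond order of 1.31 and C1-C6 with a bond order of 1.52. In the departing fragment comes O7-S5 with a bond order of 1.09.

And the charges on that fragment? The ring oxygen shows -0.57 e on O7 at the reactant end of the path, then -0.70 e on O7 at the transition state. The sulfur shows 1.24 e on S5 at the reactant end of the path, then 1.25 e on S5 at the transition state.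

How much of the journey do those bond orders represent? A scale is needed that runs from one end of the path to the other. C9-S5 has covered 47% of the way to its product bond order, and C2-O7 has covered 60% of the way to its product bond order. The two breaking bonds have made 54% of their change in bond order on average. The blind forecast that the transition state would be central holds: the transition state is central.

That leaves the energy, and a claim about energy means nothing until its terms are fixed. Unless something else is named, an energy here is an electronic energy at ωB97M-V/def2-TZVP on geometries from B3LYP-D3(BJ)/def2-SVP in the gas phase, and a barrier is counted from the minimum at the reactant end of the path. The transition state computed for this step is the exo one. What does the whole step cost? The calculation finds a reaction energy of 4.9 kcal/mol in electronic energy between the minima at the two ends of the path at ωB97M-V/def2-TZVP//B3LYP-D3(BJ)/def2-SVP in the gas phase. And how high is the pass on the way there? The climb comes out as a 24.2 kcal/mol barrier in electronic energy above the minimum at the reactant end of the path at ωB97M-V/def2-TZVP//B3LYP-D3(BJ)/def2-SVP in the gas phase. The blind forecast of 29.0 kcal/mol for the barrier in electronic energy above the minimum at the reactant end of the path at ωB97M-V/def2-TZVP//B3LYP-D3(BJ)/def2-SVP in the gas phase lies 4.8 kcal/mol over the calculated value.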